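Let me begin with what the forecaster had. It saw the structures and the bonds that change. It saw no number from the calculation. I write the step down: `c1(ccc(cc1)-n1nc(-c2cc([c:4]([cH:3][c:10]2[O:1][C:7](C)([CH:2]=[CH2:5])C)N)Cl)oc1=O)C(F)(F)F>>FC(F)(c1ccc(-n2nc(oc2=O)C2[C:10](=[O:1])[C@@H:3]([C:4](=C(Cl)C=2)N)[CH2:5][CH:2]=[C:7](C)C)cc1)F`.

The step is a Claisen shift of an allyl aryl ether.

I read the drawing. In the reactant, O1 joins the ring carbon C10 to C7. C7 carries two methyl groups and a vinyl group made of C2 and C5. C3 is a ring carbon with one hydrogen, and it sits between C10 and C4. C4 bears the amino group. In the product, C3 carries a hydrogen and the new side chain. C7-O1 breaks. C5-C3 forms. O1-C10 turns into a double bond. C2-C7 becomes a double bond. C5-C2 becomes a single bond.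

Now the forecaster's reasoning. It reasoned that the step should pay for the loss of the benzene ring. It expected several features to lower the barrier. The forecaster reasoned that a tertiary C7 should hold its bond to oxygen weakly. It thought the methyl groups and the allyl system would stabilise positive charge on C7. It argued that the oxadiazolone and the chlorine should make the aryloxy fragment a better leaving group. It expected the amino group on C4 to make C3 more nucleophilic toward C5. The forecaster concluded that the barrier should sit below that of the parent ether. It pictured a dissociative transition state. It expected C7-O1 to be stretched beyond the unsubstituted case. It expected C5-C3 to remain long.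

Next I need an energy.

OrbMol v2 (a neural network potential) gave both geometries and energies. Barriers count from the starting minimum, in gas-phase electronic energy.

The climb comes out as a 30.7 kcal/mol barrier. The blind guess of 30.0 kcal/mol for the barrier lay 0.7 kcal/mol too low. I also note a reaction energy that comes to 4.3 kcal/mol from one end of the path to the other. A single starting conformer underlies the barrier.

What do the bonds look like at the saddle point? The Wiberg bond orders stem from GFN2-xTB. The two drawn bonds show a C5-C3 bond order of 0.31 at the saddle and a C7-O1 bond order of 0.25. The ring bonds at C3 carry a C10-C3 bond order of 1.20 and a C3-C4 bond order of 1.23. On the oxygen side I find an O1-C10 bond order of 1.47. The three-carbon chain has a C2-C7 bond order of 1.39 and a C5-C2 bond order of 1.51.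

Now the distances, with the new bond taken up here. The product has a C5-C3 distance of 1.57 Å at the end of the path. The optimised saddle point has C5-C3 measuring 2.21 Å in the transition state. The forecast of 2.50 Å for C5-C3 was 0.29 Å too long.

One bond remains. The reactant has C7-O1 measuring 1.46 Å at the reactant end. The saddle point has C7-O1 of length 2.15 Å at the saddle point. The guess of 2.35 Å for C7-O1 was 0.20 Å too long. The potential stands in for ωB97M-V/def2-TZVPD. To agree with DFT on steps of this kind, the energy of the saddle point was lowered by three tenths of a kcal/mol.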